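Student: How high is the barrier when `O=CO` and `C=CNC` swap two hydrogens in one step, and how well can that be guessed from the drawings alone?

Tutor: Let us begin with what the forecaster could see, and what not. It had the drawn structures of both sides, the list of bonds that change, the level of theory and the medium. It had no number of the calculation, neither a length nor an energy.

The whole step, with labels on the reacting atoms, is `O[CH:3]=[O:9].C=C[NH:5][CH3:4]>>O[CH2:3][OH:9].C=C[N:5]=[CH2:4]`. Read the drawings with me. In the reactants H5 sits on N5 and H4 sits on C4, the methyl carbon bonded to N5. In the products the former H5 sits on C3 and the former H4 sits on O9. C3-H5 forms and O9-H4 forms, while H5-N5 breaks and H4-C4 breaks. C4-N5 rises to a double bond, and C3-O9 drops to a single bond. The products are `O[CH2:3][OH:9]` and `C=C[N:5]=[CH2:4]`. The six reacting atoms N5, H5, C3, O9, H4 and C4 close a ring at the transition state.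

Now the reasoning from the structures. The forecaster reasoned that a carbonyl carbon would rather take a hydride and a carbonyl oxygen a proton. It thought that the hydrogen on nitrogen has protic character, and that the hydrogen on the saturated carbon would rather depart as a hydride. The forecaster concluded that both transfers would run against the natural pattern of charge, and that the ring could draw no help from a clean split into hydride and proton motion. It thought that the lone pair on nitrogen, the vinyl group and the hydroxyl group on the acid carbon would offer only small help. On that ground a high barrier was expected. The forecaster also judged that the product side would lie above the reactant side. It therefore expected a transition state displaced toward the products. In such a transition state the bond from the methyl carbon to its hydrogen should be well stretched, and the new bond from oxygen to that hydrogen should already be fairly short.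

Next comes what the calculation gives, geometry before energy. The saddle point shows C3-H5 at 1.32 Å and O9-H4 at 1.19 Å and H5-N5 at 1.31 Å and H4-C4 at 1.39 Å at the transition state. To judge how far each bond has changed we need bond orders, and bond orders are Wiberg bond orders in the IAO basis and charges are IAO charges, at B3LYP-D3(BJ)/def2-SVP on the data set's geometries. On the two forming bonds: the bond order of C3-H5 at the transition state, 0.47, and that of O9-H4, 0.48, are about the same. On the two breaking bonds: the bond order of H5-N5 at the transition state, 0.45, and that of H4-C4, 0.41, are about the same. On the change as a whole: the four forming and breaking bonds have made 53% of their change in bond order on average at the transition state. The calculation also gives a synchronicity of 0.96 at the transition state. The two bonds that keep their atoms have a bond order of 1.32 for C4-N5 at the transition state and a bond order of 1.28 for C3-O9.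

Your question was about the height. A convention comes with it: what follows is electronic energy at B3LYP-D3/TZVP in the gas phase wherever nothing else is named, with each barrier counted from the separate reactants, each as the data set optimised it on its own. The energies are the RGD1 data set's own, at B3LYP-D3/TZVP; the set assigned the saddle point to this reaction with a trained classifier and reports no path followed from it at a DFT level; bond orders and charges are ours, at B3LYP-D3(BJ)/def2-SVP on the data set's geometries. For the forward direction the calculation gives a barrier of 63.7 kcal/mol in electronic energy at B3LYP-D3/TZVP in the gas phase (above the separate reactants, each as the data set optimised it on its own). Between the two sides it gives a reaction energy of 20.9 kcal/mol in electronic energy at B3LYP-D3/TZVP in the gas phase (between the molecules of the two sides, each as the data set optimised it on its own). For the way back it gives a 42.8 kcal/mol reverse barrier in electronic energy at B3LYP-D3/TZVP in the gas phase (above the separate products, each as the data set optimised it on its own).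

That leaves the guesses, one by one. On the height: the blind forecast of 48.0 kcal/mol for the barrier in electronic energy at B3LYP-D3/TZVP in the gas phase (above the separate reactants, each as the data set optimised it on its own) came out 15.7 kcal/mol too low. On where the transition state stands between the two sides: the blind forecast that the transition state would be late does not hold: the transition state is central. On the new bond to oxygen: the blind forecast of 1.18 Å for O9-H4 at the transition state came out 0.01 Å too short, which counts as a hit. On the breaking bond at the methyl carbon: the forecast of 1.38 Å for H4-C4 came out 0.01 Å too short, which counts as a hit. A second calculation, at the more reliable ωB97M-V/def2-TZVP//B3LYP-D3(BJ)/def2-SVP and with each molecule at its lowest located minimum, gives this step a forward barrier of 74.9 kcal/mol and a reaction energy of +26.8 kcal/mol.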